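Start with the drawing, and with what sits on the four reacting atoms: `CCOC(=O)[C@:7]1(CC)[CH2:3][C:5](=O)[O:8]1>>CCOC(=O)[C:7](CC)=[CH2:3].O=[C:5]=[O:8]`. C7 is the loaded one: besides its ring neighbours C3 and O8 it carries an ethyl group and an ethyl ester group, the ester joined through its carbonyl carbon. With four different neighbours it is a stereocentre, and the reactant `CCOC(=O)[C@:7]1(CC)[CH2:3][C:5](=O)[O:8]1` marks it as one. C3 is a methylene carbon, bonded to C7 and C5, with two hydrogens and no substituent. C5 is a carbonyl carbon: it holds a doubly bonded oxygen outside the ring and has C3 and O8 as its other neighbours. O8 bears nothing else and bridges C5 and C7. The reactant's ring is four-membered, three carbons and one oxygen, with the ester linkage built into it.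

The step drawn here, read from left to right, is a loss of carbon dioxide from a beta-lactone ([2+2] cycloreversion to an alkene).

On the right stand two molecules. `[CH2:3]=[C:7](CC)C(=O)OCC` is the alkene, with the ethyl group and the ethyl ester group still on C7 and with C3 as a terminal methylene. `O=[C:5]=[O:8]` is carbon dioxide, made up of C5, O8 and the carbonyl oxygen that C5 held outside the ring. Now read the labels across the arrow. C3-C5 breaks. C7-O8 breaks. These two ring bonds share no atom, so the ring comes apart into two fragments of two ring atoms each: C3 with C7, and C5 with O8. C3-C7 rises to a double bond. O8-C5 rises to a double bond. No pair of atoms that is unbonded in the reactant ends up bonded in the products, so every connection on the right already exists on the left. The ethyl group and the ester group have no bond on the list of changes; they stay attached to C7, and in the product the ester group stands directly on an alkene carbon. The stereocentre at C7 is gone in the product, where that carbon has three neighbours and no stereo mark.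

How far a bond has come means the share that it has made of its change in Wiberg bond order between the path's two ends; energies are electronic, at B3LYP-D3(BJ)/def2-SVP, in the gas phase, counted from the minimum at the reactant end of the path. The step has a barrier of 33.8 kcal/mol and a reaction energy of -17.0 kcal/mol. The saddle point in numbers: C3-C5 1.75 Å (bond order 0.59) and C7-O8 2.19 Å (bond order 0.17). There the two breaking bonds have come 59% of their way on the mean; in its class, 142 steps computed alike, the median is 59% and eight of ten lie between 57% and 60%: this step lies at that median. Cut in two at their median reaction energy, -14.7 kcal/mol, these steps stand so: the more downhill half has its saddle points at a median of 59%, the other half at 59%: within a point of each other: in this class the two halves do not part; this step is of the more downhill half. From class to class: of the 87 classes computed alike, the third whose median reaction energies are the most downhill (-107.9 kcal/mol to -31.5 kcal/mol) has its classes' saddle points at a median of 27%, the middle third 39%, the third at the uphill end (-9.5 kcal/mol to +39.7 kcal/mol) 51%; this step's class, at -14.7 kcal/mol, is of the middle third; for related steps textbooks know this direction, the more downhill the earlier the saddle point, as the Hammond postulate. Of every 100 steps of this step's class 0 have the bond in C3-C5's place further along at the saddle point, 98 the one in C7-O8's place, and in 2 the two are level or no call can be made; in this step C7-O8 is the further along. Within 2 points of the median of this step's class: there lie eight of ten or more of its steps, and so much a next step of the class has to allow for.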